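`C[n:1]1c[c:9]([CH3:3])[cH:5][n:6]1`

Question: what does exchanging the hydrogen on N1 of a pyrazole for a methyl group do to the barrier of a methyl shift from C9 to C5?

Start from the structures as drawn. The methyl member is `C[n:1]1c[c:9]([CH3:3])[cH:5][n:6]1` and the hydrogen member is `c1[c:9]([CH3:3])[cH:5][n:6][nH:1]1`. In each ring C9 bears the migrating methyl carbon C3. Its neighbour C5 bears a hydrogen and is joined to N6, which in turn is joined to N1. The varied group sits on N1. N1 is no end of a bond that is made or cut; it stands next to N6 on one side and is linked to C9 through one further ring carbon on the other. In the step written as `C[n:1]1c[c:9]([CH3:3])[cH:5][n:6]1>>C[N:1]1C=[C+:9][C@@H:5]([CH3:3])[N-:6]1`, C9-C3 breaks and C3-C5 forms, and C3, C5 and C9 make up a ring of three atoms at the transition state. The product `[CH3:3][C@@H:5]1[C+:9]=C[N:1](C)[N-:6]1` is drawn with a formal positive charge on C9 and a formal negative charge on N6, and `C[C@H]1[C+]=CN[N-]1` carries the same charges.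

The forecaster reasoned that the transition state should look like the charge-separated product, so that whatever steadies those charges would bring the barrier down. It reasoned that N1 could feed electron density through the intervening ring carbon toward the positive end at C9. A nitrogen with a methyl group was expected to do this better than one with hydrogen. The forecaster thought that the negative end at N6 would hardly respond to the change. Because the group stands off the reacting carbons, the forecaster expected an effect of limited size.

For the energies that come next, unless something else is named, an energy here is an electronic energy at ωB97M-V/def2-TZVP on geometries from B3LYP-D3(BJ)/def2-SVP in the gas phase, and a barrier is counted from the minimum at the reactant end of the path. The calculation gives the effect of the change directly: the barrier in electronic energy above the minimum at the reactant end of the path at ωB97M-V/def2-TZVP//B3LYP-D3(BJ)/def2-SVP in the gas phase of the methyl member lies 2.1 kcal/mol below that of the hydrogen member. On the direction, the blind forecast that the methyl member would have the lower barrier holds: the barrier in electronic energy above the minimum at the reactant end of the path at ωB97M-V/def2-TZVP//B3LYP-D3(BJ)/def2-SVP in the gas phase for the methyl member, 99.4 kcal/mol, is lower than that for the hydrogen member, 101.5 kcal/mol. On the size, the blind forecast of 2.0 kcal/mol for the gap by which the methyl member would lie below the other, both barriers taken in electronic energy above the minimum at the reactant end of the path at ωB97M-V/def2-TZVP//B3LYP-D3(BJ)/def2-SVP in the gas phase, came out 0.1 kcal/mol too small, which counts as a hit.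

Now the two transition states; the charges are IAO charges and the bond orders are of Wiberg's kind, in the IAO basis, at B3LYP-D3(BJ)/def2-SVP. C9-C3 is the bond to ask about at the start, with C9 the carbon tied to N1 through the ring. In the calculation C9-C3 and C3-C5 are about equally far along at the transition state of the methyl member, and C3-C9 and C3-C5 are about equally far along at the transition state of the hydrogen member. As for the place on the path, the transition state is late in both members. Set side by side, the two members are about the same in the mean share of their change in bond order that the two forming and breaking bonds have made, the charge on C3, the charge on C9, the charge on C5 and the synchronicity, all at the transition state. There remains where the step ends, and the calculation finds that the reaction energy in electronic energy between the minima at the two ends of the path at ωB97M-V/def2-TZVP//B3LYP-D3(BJ)/def2-SVP in the gas phase for the methyl member, 78.5 kcal/mol, is lower than that for the hydrogen member, 82.1 kcal/mol.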